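`CN(C)C(=O)[C@@:4]12O[C@@H:1]([CH:2]=[CH:9]1)[C:5](C(F)(F)F)=[C:8]2C(F)(F)F`

The bonds that have to be broken and made carry the labels C4-C9, C1-C2, C4-C8, C5-C1, C2-C9 and C8-C5 in `CN(C)C(=O)[C@@:4]12O[C@@H:1]([CH:2]=[CH:9]1)[C:5](C(F)(F)F)=[C:8]2C(F)(F)F>>CN(C)C(=O)[c:4]1o[cH:1][c:5](C(F)(F)F)[c:8]1C(F)(F)F.[CH:9]#[CH:2]`. The step drawn here, read from left to right, is a retro-Diels-Alder loss of an alkyne from a 7-oxanorbornadiene to a furan.

The reactant has two bridgehead carbons, C4 and C1, and an oxygen atom links them. C4 has no hydrogen and carries the dimethylamide group through its carbonyl carbon, and the amide nitrogen bears two methyl groups. C1 carries one hydrogen. Two further links, each of two carbons, run between the bridgeheads. One is the double bond between C9 and C2, with C9 attached to C4, C2 attached to C1, and one hydrogen on each of these two carbons. The other is the double bond between C8 and C5, with C8 attached to C4 and C5 attached to C1. Each of these two carbons bears a trifluoromethyl group. As drawn, the skeleton holds one six-membered ring of carbon atoms and two five-membered rings that share the oxygen bridge.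

Two single bonds break, C4-C9 and C1-C2. Both belong to the link that carries only hydrogens, one at the amide-bearing bridgehead and one at the hydrogen-bearing bridgehead. That link leaves as acetylene, and C2-C9 rises to a triple bond. No two atoms that were apart become bonded. The ring of the oxygen, C4, C8, C5 and C1 remains as the furan: C4-C8 and C5-C1 each rise to a double bond, and C8-C5 drops to a single bond. Every substituent stays on its carbon.

Both barriers are electronic energies in the gas phase, counted from the reactant at its lowest located minimum, on geometries from B3LYP-D3(BJ)/def2-SVP. This step's barrier is 36.1 kcal/mol at B3LYP/def2-SVP and 36.6 kcal/mol at B3LYP-D3(BJ)/def2-SVP: it moves by +0.5 kcal/mol. That move has a median of -0.1 kcal/mol in its class (153 steps computed alike) and runs from -0.5 kcal/mol to +0.7 kcal/mol in eight of ten: this step lies inside that span. A small median move, -0.1 kcal/mol: on a next step of this class computed alike allow for 0.8 kcal/mol around the barrier at B3LYP/def2-SVP with the median added: so near the sum came to the barrier at B3LYP-D3(BJ)/def2-SVP in eight of ten or more of these steps. Held against this step: the sum, 36.0 kcal/mol, lies 0.6 kcal/mol from the barrier at B3LYP-D3(BJ)/def2-SVP, 36.6 kcal/mol: inside the allowance.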